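`C[N:6]=[C:3]=[N:7]c1ccoc1.C[C:2](=[O:8])[OH:1]`

A methyl group sits on N6, and a furan ring sits on N7. Between these two nitrogens stands C3, the central carbon of the carbodiimide. In the acid, C2 carries a methyl group, the carbonyl oxygen O8 and the hydroxyl oxygen O1, and O1 bears H1. The reaction as drawn is `C[N:6]=[C:3]=[N:7]c1ccoc1.C[C:2](=[O:8])[OH:1]>>C[NH:6]/[C:3](=[N:7]/c1ccoc1)[O:8][C:2](C)=[O:1]`. The step drawn here, read from left to right, is an addition of a carboxylic acid to a carbodiimide over a ring of six, giving the O-acylisourea.

Which bonds must change? N6-H1 and C3-O8 form, and O1-H1 breaks. On the drawn structures, N6-C3 drops to a single bond, O8-C2 drops to a single bond and C2-O1 rises to a double bond.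

What should happen, judging from these structures alone? The forecaster reasoned that C3 would be strongly electrophilic between its two nitrogens. It expected a single passage over one transition state, with no intermediate and no second stage. The forecaster argued that O1 would grow more acidic as O8 closed on C3. The proton should therefore leave O1 early, so O1-H1 should change before N6-H1. The forecaster judged that bond making and breaking would be balanced, so the transition state should be central. The forecaster reasoned that the barrier would depend on a well-organised ring of six and a weak nucleophile.

The path needs two conventions. Unless something else is named, an energy here is an electronic energy at B3LYP-D3(BJ)/def2-SVP in the gas phase, and a barrier is counted from the complex of the two partners. The bond orders are of Wiberg's kind, in the IAO basis and the charges are IAO charges.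

Where do H1 and its neighbours N6 and O1 stand, and how far is C3 from O8? At 2% of the stretch of the path in which the bonds change the electronic energy at B3LYP-D3(BJ)/def2-SVP in the gas phase is 5.3 kcal/mol above the complex of the two partners, with N6-H1 at 1.66 Å (bond order 0.17), C3-O8 at 2.47 Å (0.04), O1-H1 at 1.01 Å (0.68).

Where does the transition state lie? The transition state lies at 38% of the stretch of the path in which the bonds change. The blind forecast that the transition state would be central holds: the three forming and breaking bonds have made 45% of their change in bond order at the transition state, on average: by that measure (under 40% early, over 60% late) it is central; where it lies on the way, in per cent of the stretch, is another measure.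

How high is that pass? The calculation gives a 17.3 kcal/mol barrier in electronic energy above the complex of the two partners at ωB97M-V/def2-TZVP//B3LYP-D3(BJ)/def2-SVP in the gas phase. The path's own barrier is a 15.3 kcal/mol barrier in electronic energy above the complex of the two partners at B3LYP-D3(BJ)/def2-SVP in the gas phase. The blind forecast of 18.0 kcal/mol for the barrier in electronic energy above the complex of the two partners at B3LYP-D3(BJ)/def2-SVP in the gas phase was 2.7 kcal/mol too high.

Do O1-H1 and N6-H1 change one after the other? The blind forecast that O1-H1 would change before N6-H1 along the path does not hold: along the path O1-H1 and N6-H1 change together. O1-H1 and N6-H1 are about equally far along at the transition state. O1-H1 is half changed at 37% of the stretch of the path in which the bonds change, and N6-H1 is half changed at 37% of that stretch.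

Where does C3-O8 stand at the transition state? At the transition state, C3-O8 is less advanced than N6-H1, and O1-H1 is further along than C3-O8 at the transition state. C3-O8 is half changed at 54% of the stretch of the path in which the bonds change.

In how many stages do the bonds change? The blind forecast that the path would run in one stage holds: along the path the bonds change in one stage.

How do N6-H1, C3-O8 and O1-H1 stand further along the stretch? At 76% of the stretch of the path in which the bonds change the electronic energy at B3LYP-D3(BJ)/def2-SVP in the gas phase is 3.5 kcal/mol above the complex of the two partners, with N6-H1 at 1.03 Å (bond order 0.77), C3-O8 at 1.59 Å (0.74), O1-H1 at 1.64 Å (0.11). At 76% of that stretch the path is not yet at its end: the energy there lies 12.2 kcal/mol above the minimum at the product end of the path. The step has a reaction energy of -8.7 kcal/mol in electronic energy between the minima at the two ends of the path at B3LYP-D3(BJ)/def2-SVP in the gas phase.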